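`Cl/[CH:2]=[CH:5]\[CH:6]=[CH2:1].COC(=O)[C:3](F)=[CH2:8]`

The ring in which the bonds change has six reacting atoms, C1, C6, C5, C2, C3 and C8, in this step: `Cl/[CH:2]=[CH:5]\[CH:6]=[CH2:1].COC(=O)[C:3](F)=[CH2:8]>>COC(=O)[C@:3]1(F)[C@@H:2](Cl)[CH:5]=[CH:6][CH2:1][CH2:8]1`.

The step drawn here, read from left to right, is a Diels-Alder reaction.

What are the two molecules on the left? The one holding C1, C6, C5 and C2 is a chlorinated diene, a chain of four carbons with a methylene end at C1 and a chlorine on C2. That chlorine and C6 stand on the same side of the double bond C5-C2. The other molecule is a fluorinated methyl ester: its carbon-carbon double bond joins the methylene end C8 to C3, and C3 carries a fluorine and the methyl ester group.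

What stands on the right? One molecule, built on a six-membered carbon ring.

Which bonds are new? C1-C8 forms, joining the two methylene ends. C2-C3 forms, joining the carbon with the chlorine to the carbon with the fluorine.

Which double bonds are gone? C1-C6 drops to a single bond. C5-C2 drops to a single bond. C8-C3 drops to a single bond. C6-C5, drawn single in the diene, rises to a double bond.

What do the new bonds leave at the reacting atoms? C2 and C3, now neighbours, are both stereocentres, with the chlorine on one and the fluorine and the ester group on the other, and the product is drawn as one stereoisomer.

Geometries, harmonic frequencies and energies are all computed at B3LYP-D3(BJ)/def2-SVP in the gas phase; in this class two molecules become one; each reaction energy is the difference between the separate, relaxed molecules of the two sides: what the product side has, less what the reactant side has. The electronic reaction energy of this step, -45.6 kcal/mol, becomes -40.6 kcal/mol with zero-point energy: the correction amounts to +5.0 kcal/mol. Every vibration keeps some energy even at absolute zero, its zero-point energy; one molecule made from two has more vibrations than the two had together. Leaving the class aside and counting all 22,029 computed steps in which two molecules become one, none larger than 28 non-hydrogen atoms, +4.5 kcal/mol is the median correction, and from +3.4 kcal/mol to +5.6 kcal/mol lie four in five; so a step of no known class is estimated by its electronic reaction energy plus 4.5 kcal/mol, with 1.1 kcal/mol as the margin. That count is mostly of cycloadditions, though, and a whole class of any kind can lie outside its margin. +5.1 kcal/mol is the median correction of 4,083 counted steps of this one class; four in five of them lie from +3.6 kcal/mol to +5.6 kcal/mol; the step told here stands inside that range. With the class known, add 5.1 kcal/mol to a further step's electronic reaction energy to get the one with zero-point energy, with a margin of 1.5 kcal/mol, as far as that range reaches from the median; the margins told here describe the correction's spread, not the reaction energy's accuracy. For this step the count of molecules alone leads to -41.1 kcal/mol, the calculation to -40.6 kcal/mol: a gap of 0.5 kcal/mol, inside the count's margin of 1.1 kcal/mol. By the class's rule the estimate is -45.6 kcal/mol plus 5.1 kcal/mol, or -40.5 kcal/mol: a gap of 0.1 kcal/mol to the computed -40.6 kcal/mol, inside that rule's margin of 1.5 kcal/mol; here the class's rule comes nearer.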